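In `Br/[CH:4]=[CH:1]/[CH:7]=[CH2:6]` a bromine atom sits on C4, one end of a chain of four carbon atoms that runs C4, C1, C7, C6, and the other end, C6, is an unsubstituted methylene carbon. In `CC/[CH:2]=[CH:8]/C=O` the double bond C2-C8 carries an ethyl group on C2 and an aldehyde group on C8. The product `CC[C@@H:2]1[CH2:6][CH:7]=[CH:1][C@@H:4](Br)[C@H:8]1C=O` is a six-membered carbocycle in which the ethyl-bearing C2 is joined to C6 and the aldehyde-bearing C8 is joined to the bromine-bearing C4. Two bonds form, C6-C2 and C4-C8. C6-C7 drops to a single bond, C1-C4 drops to a single bond, and C2-C8 drops to a single bond, while C7-C1 rises to a double bond. At the saddle point the reacting atoms form a ring of six atoms, the approach is endo, and the four-carbon chain is s-cis. The saddle point and the minima on both sides were optimised at B3LYP-D3(BJ)/def2-SVP in the gas phase; every other level enters as a single point on those structures. What is open is how high the barrier stands at each of the levels, what each of them makes of the reaction energy, and by how much each barrier differs from that of the geometry's own level. On the convention of the energies: unless something else is named, an energy here is an electronic energy at B3LYP-D3(BJ)/def2-SVP in the gas phase, and a barrier is counted from the separated molecules. For the barrier, keeping the structures of the saddle point and of the minima on both sides as B3LYP-D3(BJ)/def2-SVP gave them, the barrier in electronic energy above the separated molecules in the gas phase is 11.4 kcal/mol at B3LYP-D3(BJ)/def2-SVP, 15.9 kcal/mol at B3LYP-D3(BJ)/def2-TZVP, 13.7 kcal/mol at M06-2X/6-31G(d), 9.6 kcal/mol at PBE0-D3(BJ)/def2-SVP and 15.3 kcal/mol at ωB97X-D/def2-SVP.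

The reaction energies come in the same order of levels. The geometry's own level yields a reaction energy in electronic energy between the separate, relaxed molecules of the two sides at B3LYP-D3(BJ)/def2-SVP in the gas phase that comes to -41.5 kcal/mol. With the other basis set on the same structures there is a reaction energy in electronic energy between the separate, relaxed molecules of the two sides at B3LYP-D3(BJ)/def2-TZVP//B3LYP-D3(BJ)/def2-SVP in the gas phase that comes to -34.2 kcal/mol. Next stands a reaction energy in electronic energy between the separate, relaxed molecules of the two sides at M06-2X/6-31G(d)//B3LYP-D3(BJ)/def2-SVP in the gas phase that comes to -47.0 kcal/mol. The fourth level returns a reaction energy in electronic energy between the separate, relaxed molecules of the two sides at PBE0-D3(BJ)/def2-SVP//B3LYP-D3(BJ)/def2-SVP in the gas phase that comes to -50.5 kcal/mol. The fifth has a reaction energy in electronic energy between the separate, relaxed molecules of the two sides at ωB97X-D/def2-SVP//B3LYP-D3(BJ)/def2-SVP in the gas phase that comes to -48.2 kcal/mol.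

There remain the shifts of the barrier against the geometry's own level. For this saddle point, going from B3LYP-D3(BJ)/def2-SVP to B3LYP-D3(BJ)/def2-TZVP//B3LYP-D3(BJ)/def2-SVP, in electronic energy in the gas phase, raises the barrier, counted from the separated molecules, by 4.5 kcal/mol. In the calculation, going from B3LYP-D3(BJ)/def2-SVP to M06-2X/6-31G(d)//B3LYP-D3(BJ)/def2-SVP, in electronic energy in the gas phase, raises the barrier, counted from the separated molecules, by 2.3 kcal/mol. Going from B3LYP-D3(BJ)/def2-SVP to PBE0-D3(BJ)/def2-SVP//B3LYP-D3(BJ)/def2-SVP, in electronic energy in the gas phase, lowers the barrier, counted from the separated molecules, by 1.8 kcal/mol. Finally, going from B3LYP-D3(BJ)/def2-SVP to ωB97X-D/def2-SVP//B3LYP-D3(BJ)/def2-SVP, in electronic energy in the gas phase, raises the barrier, counted from the separated molecules, by 3.9 kcal/mol. Outside that comparison, ωB97M-V/def2-TZVP, which benchmarks usually find more accurate, gives this step a barrier of 18.3 kcal/mol and a reaction energy of -43.1 kcal/mol on the same geometries.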